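Which bonds are made and broken in `CC(C)CC[CH2:2][c:9]1[n:4][o:7][c:1](=O)[o:5]1>>CC(C)CC[CH2:2][N:4]=[C:9]=[O:5].O=[C:1]=[O:7]`, and what is each molecule on the two sides of this step?

As drawn, from left to right, this step is a loss of carbon dioxide from a dioxazolone to an isocyanate (the Lossen type).

The bond C2-N4 forms, while C2-C9, N4-O7 and C1-O5 break. C9-O5 rises to a double bond, and O7-C1 rises to a double bond.

The reactant is a five-membered ring whose atoms run C9, N4, O7, C1, O5 and back to C9. C1 carries a further oxygen outside the ring by a double bond, and this carbonyl carbon stands between the two ring oxygens O7 and O5. C9 carries the open chain through C2. N4 bears neither hydrogen nor any group outside the ring. C2 is a methylene carbon with two hydrogens; from it, two further methylene groups lead to a carbon bearing two methyl groups.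

On the product side, the isocyanate is that same branched chain ending in N4, with C9 between N4 and O5 and a double bond on each side of C9. The second product is carbon dioxide, in which C1 stands between O7 and the former carbonyl oxygen, with a double bond to each.

All energies are electronic energies in the gas phase; both levels are run on one set of geometries, from B3LYP-D3(BJ)/def2-SVP; a reaction energy is the difference between the separate, relaxed molecules of the two sides. For this step the calculation gives a reaction energy of -42.0 kcal/mol at B3LYP/def2-SVP and of -38.8 kcal/mol at B3LYP-D3(BJ)/def2-SVP, a shift of +3.2 kcal/mol. Over 256 counted steps of this class, shifts run from +3.2 kcal/mol to +4.2 kcal/mol in eight cases of ten, with a median of +3.5 kcal/mol; among those counted, this step lies at the lower end of that span. As to a further step of the class, the reaction energy at B3LYP-D3(BJ)/def2-SVP is estimated as the one at B3LYP/def2-SVP plus 3.5 kcal/mol, usually to within 0.7 kcal/mol, that span's farthest reach from its median; the margin tells how well the one level can stand in for the other in this class, not how accurate either is. Applied to this step, the rule turns -42.0 kcal/mol into -38.5 kcal/mol (plus 3.5 kcal/mol); at B3LYP-D3(BJ)/def2-SVP the calculation gives -38.8 kcal/mol; 0.3 kcal/mol apart, inside the margin.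

How often such an estimate holds was counted on some computed cases of the class; for further cases it may hold less often.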